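How does the step `C[CH:6]=[C:2]=O.CC(C)OC[CH:5]=[O:1]>>CC(C)OC[C@H:5]1[C@@H:6](C)[C:2](=O)[O:1]1` run, and how high is its barrier?

The forecaster thought at once of a cycloaddition that closes a four-membered lactone ring. Here are the names we will use from now on: partner A is `C[CH:6]=[C:2]=O`, which bears C2 and C6, and partner B is `CC(C)OC[CH:5]=[O:1]`, which bears O1 and C5. The forecaster reasoned that C2 would be highly electrophilic in its place between oxygen and C6. It reasoned that the lone pair on O1 would be the natural nucleophile toward C2. The forecaster argued that C6-C5 would develop only once charge had built up at C5. The forecaster pictured C2-O1 as partly formed at the transition state and C6-C5 as still long there. The forecaster averaged the two bonds and concluded that the transition state would be central. On the energy, the forecaster judged that O1 would be a poor nucleophile without a catalyst. It thought the geometry of the closing ring would cost energy as well. It also expected the loss of translational and rotational freedom to add to the barrier when two molecules combine.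

Now let us leave the forecast and go through the step ourselves, starting with the structures, the way you would with a pencil. Trace the ring in the drawn product: it runs from O1 to C5, from C5 to C6, from C6 to C2, and from C2 back to O1. C6-C5 and C2-O1 are the two new bonds. The methyl group stays on C6, and the isopropyl ether chain stays on C5. The oxygen that C2 carried in partner A remains on it, now as the carbonyl oxygen of the lactone. Every atom of the two partners ends up in the product. Keep two questions apart as you read on: what the saddle point looks like, and how high it lies.

Start with the saddle point itself, which has a single imaginary frequency of 439i cm-1. Following the path through it, along the path the bonds change in one stage. Of the stretching of the two forming bonds in the imaginary mode, C2-O1 makes up 77%.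

Now take the two distances one at a time. For the carbon-carbon bond, the optimised structure has a C6-C5 distance of 2.36 Å at the transition state. The forecast of 2.35 Å for C6-C5 was 0.01 Å too short, which counts as a hit. Turn then to the carbon-oxygen bond, where the geometry shows a C2-O1 distance of 1.75 Å. The forecast of 1.80 Å for C2-O1 was 0.05 Å too long, which counts as a hit. For a scale, the path closes on a C6-C5 distance of 1.56 Å at the product end of the path and a C2-O1 distance of 1.37 Å.

Distances are one way of looking at this, and bonding is another. One convention comes in here: by bond order is meant the Wiberg bond order in the IAO basis, by charge the IAO charge. How far has each bond come at the saddle point? The two new bonds show a C6-C5 bond order of 0.30 at the transition state and a C2-O1 bond order of 0.46. Beside these stand a C6-C2 bond order of 1.39 and a C5-O1 bond order of 1.38. Counted against the whole path, C6-C5 stands at 31% of its change in bond order, and C2-O1 stands at 44% of its change in bond order. On average the two forming bonds stand at 37% of their change in bond order. That brings us to the look of the saddle point as a whole: the blind forecast that the transition state would be central does not hold: this is an early transition state.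

Now for the second question, what all this costs. A convention is needed for that: barriers are counted from the separated molecules; unless something else is named they are given in free energy (harmonic, 1 atm), in the gas phase, at B3LYP-D3(BJ)/def2-SVP. Begin with the price of bringing each molecule into shape. The electronic distortion energy of partner A at B3LYP-D3(BJ)/def2-SVP in the gas phase, 21.1 kcal/mol, is larger than that of partner B, 7.3 kcal/mol. Once distorted, the pair shows an electronic interaction energy of -10.2 kcal/mol between the two distorted partners at the transition state at B3LYP-D3(BJ)/def2-SVP in the gas phase. On the orbital side, the gap from the HOMO of partner A to the LUMO of partner B, 5.2 eV, is smaller than the gap from the HOMO of partner B to the LUMO of partner A, 5.8 eV. The closure of the ring as a whole comes with a -18.2 kcal/mol reaction energy in free energy (harmonic, 1 atm) between the separate, relaxed molecules of the two sides at B3LYP-D3(BJ)/def2-SVP in the gas phase. For the climb to the saddle point, the calculation gives a barrier of 18.1 kcal/mol in electronic energy above the separated molecules at B3LYP-D3(BJ)/def2-SVP in the gas phase. Last comes what you asked for, a barrier of 33.2 kcal/mol in free energy (harmonic, 1 atm) above the separated molecules at B3LYP-D3(BJ)/def2-SVP in the gas phase. The blind forecast of 38.0 kcal/mol for the barrier in free energy (harmonic, 1 atm) above the separated molecules at B3LYP-D3(BJ)/def2-SVP in the gas phase was 4.8 kcal/mol too high.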